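Let us put the two structures side by side on the board and begin where the forecaster began. The forecaster thought of a shift of the hydrazinyl nitrogen from a saturated carbon to the middle carbon of the ketene. We write the starting material as `C=N[CH:2]([CH:9]=[C:7]=[O:8])[NH:1]N` and what it becomes as `C=N/[CH:2]=[CH:9]/[C:7](=[O:8])[NH:1]N`. Reading the drawings, N1-C7 forms and N1-C2 breaks. C2-C9 rises to a double bond, and C7-C9 drops to a single bond. The four atoms N1, C2, C9 and C7 close up into a ring at the transition state.

What did the forecaster make of that small ring? The forecaster reasoned that the ketene carbon would be strongly electrophilic and that the lone pair on the migrating nitrogen could engage it through a different set of orbitals from the bond being given up. The forecaster argued that the shift should therefore escape the full penalty of a forbidden process. It reasoned that the imine nitrogen next to the saturated carbon could steady the positive character building there, and that the second hydrazine nitrogen would make the migrating one a willing nucleophile. For the barrier, the forecaster concluded that the cost of the four-membered shift should be eased by these helpers. On the look of the saddle point, the forecaster thought that a strongly downhill step would pull the transition state toward the reactant, yet it reasoned that a shift through such a ring would tend to be geometrically balanced. Both nitrogen-carbon distances were expected to be stretched, with the departing bond expected to be somewhat the shorter of the two. The guessed position was central.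

Now we turn to the geometry. For the new bond, the calculation gives an N1-C7 distance of 1.55 Å at the transition state, against an N1-C7 distance of 1.37 Å at the product end of the path. On this distance: the blind forecast of 2.00 Å for N1-C7 at the transition state came out 0.45 Å too long. For the bond that is given up, we begin from an N1-C2 distance of 1.45 Å at the reactant end of the path, and the calculation gives an N1-C2 distance of 1.91 Å at the transition state. On this distance: the forecast of 1.90 Å for N1-C2 came out 0.01 Å too short, which counts as a hit.

Lengths are one way of asking how far things have come, and bond orders are another. A word on terms for the board: by bond order is meant the Wiberg bond order in the IAO basis, by charge the IAO charge, at B3LYP-D3(BJ)/def2-SVP. At the saddle point the calculation finds that N1-C7 stands at 68% of its change in bond order at the transition state, and that N1-C2 stands at 50% of its change in bond order. For the pair, the two forming and breaking bonds have made 59% of their change in bond order on average. Around the rest of the ring the calculation gives a C2-C9 bond order of 1.16 and a C7-C9 bond order of 1.38, and for the carbonyl end a C7-O8 bond order of 1.66. As for the course of the path, the path runs in two stages through a single transition state, with no minimum between them. On where the saddle point lies along it: the blind forecast that the transition state would be central holds: the transition state is central.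

That leaves the energies, and we need a convention on the board for them: what follows is electronic energy at ωB97M-V/def2-TZVP on geometries from B3LYP-D3(BJ)/def2-SVP in the gas phase wherever nothing else is named, with each barrier counted from the minimum at the reactant end of the path. Across the whole step the calculation gives a reaction energy of -23.1 kcal/mol in electronic energy between the minima at the two ends of the path at ωB97M-V/def2-TZVP//B3LYP-D3(BJ)/def2-SVP in the gas phase. How high is the climb to the four-membered ring? The calculation gives a 23.8 kcal/mol barrier in electronic energy above the minimum at the reactant end of the path at B3LYP-D3(BJ)/def2-SVP in the gas phase. With the second functional it gives a 29.3 kcal/mol barrier in electronic energy above the minimum at the reactant end of the path at M06-2X/def2-TZVP//B3LYP-D3(BJ)/def2-SVP in the gas phase. With the third it gives a 27.9 kcal/mol barrier in electronic energy above the minimum at the reactant end of the path at ωB97M-V/def2-TZVP//B3LYP-D3(BJ)/def2-SVP in the gas phase. On the barrier: the blind forecast of 32.0 kcal/mol for the barrier in electronic energy above the minimum at the reactant end of the path at ωB97M-V/def2-TZVP//B3LYP-D3(BJ)/def2-SVP in the gas phase came out 4.1 kcal/mol too high.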